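`C[Si](C)(C)[N:2]=[N+:8]=[N-:6].C[C:9](C=O)=[CH2:3]`

Two bonds have to be made, N2-C9 and N6-C3, and two drawn double bonds, N2-N8 and C9-C3, each drop to a single bond; nothing breaks outright. The whole change is written in one labelled scheme: `C[Si](C)(C)[N:2]=[N+:8]=[N-:6].C[C:9](C=O)=[CH2:3]>>C[Si](C)(C)[N:2]1[N:8]=[N:6][CH2:3][C@:9]1(C)C=O`.

The azide is trimethylsilyl azide, `C[Si](C)(C)[N:2]=[N+:8]=[N-:6]`, with a chain of three nitrogen atoms. N2, at one end of the chain, is bonded to the silicon of the trimethylsilyl group. N8, in the middle, carries the formal positive charge. N6, at the other end, carries the formal negative charge and has no substituent.

The alkene is methacrolein, `[CH2:3]=[C:9](C)C=O`. Its double bond joins C9 to C3. C9 bears a methyl group and a formyl group, and C3 is a methylene end with two hydrogens. Both substituents therefore stand on one alkene carbon, and the formyl carbon is bonded directly to C9.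

The product is `C[C@:9]1(C=O)[CH2:3][N:6]=[N:8][N:2]1[Si](C)(C)C`, a triazoline. Its ring of five atoms runs N2, N8, N6, C3, C9 and closes back on N2. The trimethylsilyl group stays on N2, which now has three neighbours: silicon, N8 and C9. N8 and N6 are joined by the double bond drawn in the ring, and neither bears a substituent. The formal charges of the azide are gone from the drawn product. C3 is now a ring methylene between N6 and C9. C9 keeps its methyl and formyl groups outside the ring, and with N2 and C3 these make four different substituents, so C9 is a stereocentre, drawn in one configuration. The silylated nitrogen and the carbon with the methyl and formyl groups are thus neighbours in the ring, and the formyl group itself is drawn unchanged.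

For this reaction's class there is a card, counted over 47 reactions that we computed ourselves; as drawn, each is a 1,3-dipolar cycloaddition of an azide to an alkene, and each has a path that joins its two ends; all of them are computed here along the path that bonds the substituted carbon of the alkene to the substituted nitrogen of the azide, and pair an azide with a 1,1-disubstituted alkene. The level is ωB97M-V/def2-TZVP//B3LYP-D3(BJ)/def2-SVP in the gas phase, the energies are electronic, and a barrier counts from the separated molecules. The card's barriers have a median of 18.1 kcal/mol; eight of ten lie between 16.1 kcal/mol and 21.1 kcal/mol. As an estimate for a member left out, the median of the others has a mean absolute error of 2.1 kcal/mol; for 57% of the members it lies within two kcal/mol. The card's estimate for this reaction, made without it, comes to 18.1 kcal/mol. Its calculated barrier is 20.0 kcal/mol. This barrier lies inside the span in which eight of ten of the card's barriers lie. The estimate came out 1.9 kcal/mol too low, a miss about as large as the card's mean error of 2.1 kcal/mol. At the saddle point, N2-C9: between 2.15 Å and 2.27 Å in eight of ten of the card's reactions, 2.20 Å by the card's estimate, 2.16 Å in the calculation; N6-C3: between 1.99 Å and 2.12 Å in eight of ten of the card's reactions, 2.06 Å by the card's estimate, 1.96 Å in the calculation. The saddle point is central, judged by how far the bond changes have come.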